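`CC[S@@:9](=O)[O:6][CH2:8][C:7]#[C:3]c1ccccc1F`

Take the two bonds at stake, C3-S9 and C8-O6, and find them in the reaction as drawn: `CC[S@@:9](=O)[O:6][CH2:8][C:7]#[C:3]c1ccccc1F>>CC[S:9](=O)(=[O:6])[C:3](c1ccccc1F)=[C:7]=[CH2:8]`. As drawn, from left to right, this step is a [2,3] rearrangement of a propargyl sulfinate to an allenyl sulfone.

Which of the two is made, and which is broken? C3-S9 is the new bond: on the left, these two atoms stand at opposite ends of a chain, and on the right they are joined. C8-O6 is the bond that is lost.

What do you have on the left? S9 is the centre of the sulfinate: it carries an ethyl group, an unlabelled oxygen by a double bond and O6 by a single bond, and the drawing gives S9 a definite configuration. O6 is bonded to the methylene carbon C8, C8 to C7, and C7 is joined by a triple bond to C3. C3 bears a phenyl ring with a fluorine on the ring carbon next to the point of attachment.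

And on the right? You have a sulfone and an allene in one molecule. S9 carries the ethyl group, the unlabelled oxygen, O6 and C3; both oxygens are bound to it by double bonds, and the drawing gives S9 no configuration. C3 bears S9, the fluorinated phenyl ring and a double bond to C7. C7 has a second double bond, to C8, and C8 is a methylene end with two hydrogens.

What becomes of the bonds in between? O6-S9 rises to a double bond. C7-C8 rises to a double bond. C3-C7, a triple bond on the left, is a double bond on the right.

One set of geometries, optimised at B3LYP-D3(BJ)/def2-SVP, serves both levels; all energies are electronic energies in the gas phase; each reaction energy is taken between the reactant and the product, each at its lowest located minimum. This step's reaction energy is 0.4 kcal/mol at B3LYP-D3(BJ)/def2-SVP and -12.5 kcal/mol at B3LYP-D3(BJ)/def2-TZVP; the shift is -12.9 kcal/mol; so the reaction energy changes sign with the level. Within the class, over 85 counted steps, the median shift is -14.3 kcal/mol, with eight of ten between -15.3 kcal/mol and -13.0 kcal/mol; this step, not one of those counted, lies over that span. For a further step in this class, the class's rule gives that step's reaction energy at B3LYP-D3(BJ)/def2-TZVP as the one at B3LYP-D3(BJ)/def2-SVP less 14.3 kcal/mol, with a margin of 1.3 kcal/mol, that span's farthest reach from its median; it is the shift's spread that the margin measures: how near either level comes to the true value is another matter. For this step the rule yields 0.4 kcal/mol less 14.3 kcal/mol, that is -13.9 kcal/mol; at B3LYP-D3(BJ)/def2-TZVP the calculation gives -12.5 kcal/mol; the two values lie 1.4 kcal/mol apart, outside the margin; without the median shift the two values lie 12.9 kcal/mol apart.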